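In `CC(C)(Cl)[C:1]#[CH:6].C[S:2][OH:3]>>CC(C)(Cl)/[CH:1]=[CH:6]/[S@:2](C)=[O:3]`, the bonds to be made are C1-H3 and C6-S2, and the bond to be broken is O3-H3. The step drawn here, read from left to right, is a syn addition of a sulfenic acid to an alkyne over five centres, giving the vinyl sulfoxide. The left side holds two molecules, the terminal alkyne `[CH:6]#[C:1]C(C)(C)Cl` and the sulfenic acid `C[S:2][OH:3]`; the right side holds one, the vinyl sulfoxide `C[S@:2](=[O:3])/[CH:6]=[CH:1]/C(C)(C)Cl`. H3 leaves O3 of the acid and ends on C1, the internal alkyne carbon, which is attached to the tertiary carbon bearing the chlorine and two methyl groups. S2 bonds to C6, the terminal alkyne carbon. C1-C6 is a triple bond in the alkyne and a double bond in the sulfoxide. The sulfur-oxygen bond is single in the acid and drawn double in the sulfoxide. In the product S2 is a stereocentre, drawn with one configuration. Across C1-C6, H3 and S2 stand on the same side, and S2 and the chlorine-bearing carbon stand on opposite sides.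

Energies, geometries and harmonic frequencies alike come from B3LYP-D3(BJ)/def2-SVP, gas phase; in this class two molecules become one; both reaction energies are differences between the separate, relaxed molecules of the two sides, product side less reactant side; free energies are for ideal gases at 298.15 K, each species at 1 atm. For this step the calculation gives a reaction energy of -28.5 kcal/mol in electronic energy and of -13.4 kcal/mol in free energy: its correction is +15.1 kcal/mol. Two molecules end as one, so free motion has turned into vibration: the entropy term alone comes to +13.0 kcal/mol; zero-point energy and thermal enthalpy make up the other +2.1 kcal/mol of the correction. Across all classes, over 22,021 computed steps in which two molecules become one (none larger than 28 non-hydrogen atoms), around a median of +18.1 kcal/mol, four in five of the corrections lie from +16.1 kcal/mol to +19.7 kcal/mol; for a similar step of a class not counted here: add 18.1 kcal/mol to its electronic reaction energy; margin 2.0 kcal/mol. That count is mostly of cycloadditions, though, and a whole class of any kind can lie outside its margin, often at about 15 kcal/mol. In this class by itself 289 steps are counted: a median correction of +15.2 kcal/mol, with four in five from +14.0 kcal/mol to +16.5 kcal/mol; the step told here stands inside that range. With the class known, add 15.2 kcal/mol to a further step's electronic reaction energy to get the one in free energy, with a margin of 1.3 kcal/mol (how far that range reaches from its median); what the margin covers is the correction's spread, not the error of a reaction energy. On this step, by the count of molecules alone, -28.5 kcal/mol plus 18.1 kcal/mol gives -10.4 kcal/mol, 3.0 kcal/mol from the computed -13.4 kcal/mol: outside the count's margin of 2.0 kcal/mol. By the class's median, -28.5 kcal/mol plus 15.2 kcal/mol, the estimate for this step is -13.3 kcal/mol: a gap of 0.1 kcal/mol to the computed -13.4 kcal/mol, inside the class's margin of 1.3 kcal/mol; the nearer estimate is the class's.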